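`CC[C:3]#[N+:4][CH2-:6].COC[CH:9]=[CH2:7]>>CC[C:3]1=[N:4][CH2:6][C@@H:9](COC)[CH2:7]1`

`[CH:3]#[N+:4][CH2-:6].COC[CH:9]=[CH2:7]>>COC[C@@H:9]1[CH2:6][N:4]=[CH:3][CH2:7]1`

Each of the two reactions drawn here, read from left to right, is a 1,3-dipolar cycloaddition of a nitrile ylide to an alkene.

What stays the same in both reactions is the alkene and the way it is joined on. It is a terminal alkene, with C7 as its methylene end and C9 as the inner carbon, and C9 carries a methoxymethyl group. The nitrile ylide in each member has a three-atom backbone: C3 is triple-bonded to the positively charged N4, and N4 is bonded to C6, a methylene carbon with the negative charge. Two bonds form: C3-C7 joins one end of the ylide to the methylene end of the alkene, and C6-C9 joins the other end of the ylide to the inner carbon. C7-C9 drops to a single bond. The one group that is changed stands on C3: the ethyl member has an ethyl group there, the hydrogen member a hydrogen. It therefore sits directly on an atom that gains a bond. Each product is a cyclic imine, a five-membered ring of C3, N4, C6, C9 and C7, with a double bond between C3 and N4. The methoxymethyl group stays on C9, and the group on C3 stays in place.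

All barriers here come from one level, B3LYP-D3(BJ)/def2-SVP, in the gas phase; both kinds of energy rest on the geometries computed at B3LYP-D3(BJ)/def2-SVP, and the harmonic frequencies are computed there too; for either member a barrier is the height above the separated molecules; two barriers that lie 1.0 kcal/mol or less apart count as too close to call; for the free energies every molecule counts as an ideal gas at 1 atm and 298.15 K; the free energy, unlike the electronic energy, counts that two separate molecules give up free motion to reach one saddle point.

The ethyl member comes to a barrier of 2.5 kcal/mol in electronic energy, the hydrogen member to one of 4.0 kcal/mol; the ethyl member's is the lower by 1.5 kcal/mol.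

In free energy one finds a barrier of 16.0 kcal/mol for the ethyl member and of 17.5 kcal/mol for the hydrogen member: the two lie 1.5 kcal/mol apart, and the ethyl member has the lower barrier.

The barriers move by +13.5 kcal/mol for the ethyl member and by +13.5 kcal/mol for the hydrogen member between electronic energy and free energy: taken as the hydrogen member's barrier less the ethyl member's, the gap is +1.5 kcal/mol before the change and after, the same to the tenth.

For the 84 pairs counted in this class, which 96 reactions make up, a gap moves by 0.3 kcal/mol in the median where a barrier moves by 13.1 kcal/mol (sizes alone), and by 0.7 kcal/mol or less in eight pairs of ten; taken over the 57 pairs whose gap is called in electronic energy: the same order in free energy in 55, the other order in none, too close to call in 2; this pair is among those counted.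

As for a further pair of this class, the gap in free energy is usually found within 0.7 kcal/mol of the gap in electronic energy; a single barrier is another matter: its median move, 13.1 kcal/mol, is at least twice the gap's, 0.3 kcal/mol; the 0.7 kcal/mol comes from the spread of the gaps' moves and says nothing of the error of the harmonic treatment.

This pair's gap moves by 0.0 kcal/mol, within the allowance of 0.7 kcal/mol; and the order stands: the lower barrier is the ethyl member's in electronic energy and in free energy.

How often such an estimate holds was counted on some computed cases of the class; for further cases it may hold less often.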